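`[CH:5]#[N+:8][CH2-:1].Brc1ccc([C:2]#[CH:6])cc1`

C2 of the alkyne carries a para-bromophenyl ring, and C6 carries a single hydrogen. In the partner, C5 bears one hydrogen and a triple bond to N8, which holds the formal positive charge. C1, joined to N8, is a methylene end with the formal negative charge. The step is drawn as `[CH:5]#[N+:8][CH2-:1].Brc1ccc([C:2]#[CH:6])cc1>>Brc1ccc([C:2]2=[CH:6][CH:5]=[N:8][CH2:1]2)cc1`. C5-C6 and C1-C2 are the two bonds that form. The product holds a five-membered ring.

The step drawn here, read from left to right, is a 1,3-dipolar cycloaddition of a nitrile ylide to an alkyne.

What should the step cost, and what should it release? The forecaster reasoned that the ylide would sit at high energy and would bend easily toward the transition state. It expected the linear triple bond to need more bending than a double bond would. The forecaster judged that these effects would leave a barrier above the separated molecules. It reasoned that two new bonds would replace two pi bonds. The forecaster thought that the charge separation of the ylide would vanish into a neutral product. It expected the reaction to run downhill.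

How high is the barrier, then? Energies are given in electronic energy at ωB97M-V/def2-TZVP//B3LYP-D3(BJ)/def2-SVP in the gas phase, unless something else is named, and a barrier is counted from the separated molecules. For this saddle point the calculation arrives at a barrier in electronic energy above the separated molecules at ωB97M-V/def2-TZVP//B3LYP-D3(BJ)/def2-SVP in the gas phase that comes to 8.5 kcal/mol. The blind forecast of 7.0 kcal/mol for the barrier in electronic energy above the separated molecules at ωB97M-V/def2-TZVP//B3LYP-D3(BJ)/def2-SVP in the gas phase lies 1.5 kcal/mol under the calculated value and counts as a hit.

Does that figure survive a change in the kind of energy? Zero-point energy comes first, with a barrier in electronic energy with zero-point energy above the separated molecules at ωB97M-V/def2-TZVP//B3LYP-D3(BJ)/def2-SVP in the gas phase that comes to 9.5 kcal/mol. Going from electronic energy to electronic energy with zero-point energy at B3LYP-D3(BJ)/def2-SVP in the gas phase moves the barrier, counted from the separated molecules, by 1.0 kcal/mol, which counts as about the same. Enthalpy is next, at a barrier in enthalpy above the separated molecules at ωB97M-V/def2-TZVP//B3LYP-D3(BJ)/def2-SVP in the gas phase that comes to 9.1 kcal/mol. Free energy brings a barrier in free energy (harmonic, 1 atm) above the separated molecules at ωB97M-V/def2-TZVP//B3LYP-D3(BJ)/def2-SVP in the gas phase that comes to 20.0 kcal/mol. Going from electronic energy to free energy (harmonic, 1 atm) at B3LYP-D3(BJ)/def2-SVP in the gas phase raises the barrier, counted from the separated molecules, by 11.5 kcal/mol.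

What do the soft vibrations do? The treatment of low modes after Grimme places the entropy of each vibration between that of a harmonic oscillator and that of a free rotor, nearer the rotor the softer the vibration, while zero-point energy and enthalpy stay harmonic. This treatment brings a barrier in free energy (low modes after Grimme, 1 atm) above the separated molecules at ωB97M-V/def2-TZVP//B3LYP-D3(BJ)/def2-SVP in the gas phase that comes to 20.9 kcal/mol.

And the standard state? The harmonic treatment then shows a barrier in free energy (harmonic, 1 M) above the separated molecules at ωB97M-V/def2-TZVP//B3LYP-D3(BJ)/def2-SVP in the gas phase that comes to 18.1 kcal/mol. The treatment after Grimme shows a barrier in free energy (low modes after Grimme, 1 M) above the separated molecules at ωB97M-V/def2-TZVP//B3LYP-D3(BJ)/def2-SVP in the gas phase that comes to 19.0 kcal/mol.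

What happens when only the functional and basis set change? Keeping the structures of the saddle point and of the minima on both sides as B3LYP-D3(BJ)/def2-SVP gave them, the barrier in electronic energy above the separated molecules in the gas phase is 5.6 kcal/mol at B3LYP-D3(BJ)/def2-SVP, 6.2 kcal/mol at M06-2X/6-31G(d), 9.6 kcal/mol at ωB97X-D/def2-TZVP and 8.5 kcal/mol at ωB97M-V/def2-TZVP. Going from B3LYP-D3(BJ)/def2-SVP to M06-2X/6-31G(d)//B3LYP-D3(BJ)/def2-SVP, in electronic energy in the gas phase, moves the barrier, counted from the separated molecules, by 0.6 kcal/mol, which counts as about the same. Going from B3LYP-D3(BJ)/def2-SVP to ωB97X-D/def2-TZVP//B3LYP-D3(BJ)/def2-SVP, in electronic energy in the gas phase, raises the barrier, counted from the separated molecules, by 4.0 kcal/mol.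

What does a surrounding continuum do to the barrier? Two models of acetonitrile can be compared. Going from the gas phase to a conductor-like polarizable continuum model of acetonitrile at B3LYP-D3(BJ)/def2-SVP, in electronic energy, raises the barrier, counted from the separated molecules, by 1.8 kcal/mol. Going from the gas phase to the SMD (solvation model based on density) continuum model of acetonitrile at B3LYP-D3(BJ)/def2-SVP, in electronic energy, raises the barrier, counted from the separated molecules, by 1.4 kcal/mol. The remaining case is toluene. Going from the gas phase to the SMD (solvation model based on density) continuum model of toluene at B3LYP-D3(BJ)/def2-SVP, in electronic energy, moves the barrier, counted from the separated molecules, by 0.7 kcal/mol, which counts as about the same.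

Where does the step lead? The path ends with a -92.9 kcal/mol reaction energy in electronic energy between the minima at the two ends of the path at ωB97M-V/def2-TZVP//B3LYP-D3(BJ)/def2-SVP in the gas phase. The geometry's own level shows a -89.9 kcal/mol reaction energy in electronic energy between the minima at the two ends of the path at B3LYP-D3(BJ)/def2-SVP in the gas phase. The relaxed molecules show a -95.8 kcal/mol reaction energy in electronic energy between the separate, relaxed molecules of the two sides at ωB97M-V/def2-TZVP//B3LYP-D3(BJ)/def2-SVP in the gas phase. The blind forecast of -72.0 kcal/mol for the reaction energy in electronic energy between the separate, relaxed molecules of the two sides at ωB97M-V/def2-TZVP//B3LYP-D3(BJ)/def2-SVP in the gas phase lies 23.8 kcal/mol over the calculated value.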